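At the reactant end of the path stand two molecules, the azide `CS(=O)(=O)[N:8]=[N+:1]=[N-:3]` and the alkyne `CS[C:9]#[CH:2]`. The azide is a chain of three nitrogens: N8 carries the methylsulfonyl group through a bond to sulfur and is joined to the central N1, which is joined to the terminal N3. As drawn, N1 bears a formal positive charge and N3 a formal negative one. The alkyne has two carbons joined by the triple bond C9-C2; C9 carries the methylthio group and C2 carries a hydrogen.

The step, with its labels, is drawn as `CS(=O)(=O)[N:8]=[N+:1]=[N-:3].CS[C:9]#[CH:2]>>CS[c:9]1[n:8](S(C)(=O)=O)[n:1][n:3][cH:2]1`. The step drawn here, read from left to right, is a 1,3-dipolar cycloaddition of an azide to an alkyne. Two bonds form in the drawing, N8-C9 and N3-C2. Each joins an end of the azide chain to a carbon of the alkyne. N8 holds the methylsulfonyl group and C9 holds the methylthio group, so the two groups stand on neighbouring ring atoms. The product `CS[c:9]1[cH:2][n:3][n:1][n:8]1S(C)(=O)=O` contains a five-membered ring of three nitrogens and two carbons, and the hydrogen stays on C2. The drawing leaves open the height of the barrier and the sequence of the two new bonds.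

Two conventions apply to the account of the path. Unless something else is named, an energy here is an electronic energy at B3LYP-D3(BJ)/def2-SVP in the gas phase and a barrier is counted from the complex of the two partners. By bond order is meant the Wiberg bond order in the IAO basis, by charge the IAO charge.

The atoms to watch are N8 and C9 on one side and N3 and C2 on the other: at 3% of the stretch of the path in which the bonds change, the electronic energy at B3LYP-D3(BJ)/def2-SVP in the gas phase is 13.5 kcal/mol above the complex of the two partners, with N8-C9 at 2.74 Å (bond order 0.05), N3-C2 at 2.35 Å (0.11). Where does the transition state lie? 24% of the stretch of the path in which the bonds change lies before the transition state. How high does it stand? The calculation finds a barrier that comes to 18.4 kcal/mol in electronic energy above the complex of the two partners at B3LYP-D3(BJ)/def2-SVP in the gas phase. Beside it stands a barrier that comes to 23.4 kcal/mol in electronic energy above the complex of the two partners at ωB97M-V/def2-TZVP//B3LYP-D3(BJ)/def2-SVP in the gas phase.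

How far have the forming bonds come at the transition state? At the transition state the two forming bonds stand, on average, at 21% of their change in bond order; under 40% counts as early and over 60% as late, so it is early; the per cent of the stretch measures something else, the place on the way. Which of the two new bonds has come further there? N3-C2 is further along than N8-C9 at the transition state. Do N3-C2 and N8-C9 change together or one after the other? Along the path N8-C9 lags behind N3-C2. At what places on the stretch does each bond pass the middle of its change? N3-C2 reaches half of its change at 35% of the stretch of the path in which the bonds change, and N8-C9 reaches half of its change at 72% of that stretch. Along the path the bonds change in one stage.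

Attention returns to N8-C9 and N3-C2: at 99% of the stretch of the path in which the bonds change, the electronic energy at B3LYP-D3(BJ)/def2-SVP in the gas phase is 35.3 kcal/mol below the complex of the two partners, with N8-C9 at 1.51 Å (bond order 1.08), N3-C2 at 1.37 Å (1.30). From the point at 99% of that stretch the energy has 21.9 kcal/mol yet to fall to the minimum at the product end of the path. For the whole path the calculation gives a reaction energy that comes to -57.2 kcal/mol in electronic energy between the minima at the two ends of the path at B3LYP-D3(BJ)/def2-SVP in the gas phase.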